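`C=C[C:7]#[N+:5][O-:4].C[C@H](Br)[CH:8]=[O:3]`

Two bonds have to be made, C7-O3 and O4-C8, in the reaction drawn as `C=C[C:7]#[N+:5][O-:4].C[C@H](Br)[CH:8]=[O:3]>>C=C[C:7]1=[N:5][O:4][C@H:8]([C@H](C)Br)[O:3]1`. As drawn, from left to right, this step is a 1,3-dipolar cycloaddition of a nitrile oxide to a carbonyl group. One reactant, `C=C[C:7]#[N+:5][O-:4]`, is a nitrile oxide: C7 is triple-bonded to N5, which carries a positive formal charge, and N5 is bonded to O4, which carries a negative one. A vinyl group stands on C7. The other reactant, `C[C@H](Br)[CH:8]=[O:3]`, is an aldehyde: C8 is double-bonded to O3 and bears one hydrogen and a stereocentre, a carbon that holds a bromine atom, a methyl group and a hydrogen. In the product, `C=C[C:7]1=[N:5][O:4][C@H:8]([C@H](C)Br)[O:3]1`, C7-O3 joins the nitrile oxide carbon to the carbonyl oxygen, and O4-C8 joins the nitrile oxide oxygen to the carbonyl carbon. C7-N5 is drawn there as a double bond, and O3-C8 drops to a single bond. The drawn ring has five members, in the order C7, N5, O4, C8, O3, and it carries no formal charges. C8 is a stereocentre in the product, bearing O3, O4, one hydrogen and the carbon that holds the bromine atom. Each barrier stands above the separated molecules; the structures are the gas-phase ones throughout, and a solvent model is laid on them in single-point calculations; every barrier here is an electronic energy at B3LYP-D3(BJ)/def2-SVP. In the gas phase this step's barrier is 6.3 kcal/mol; in a conductor-like polarizable continuum model of acetonitrile it is 9.3 kcal/mol, and the shift is +3.0 kcal/mol. With 72 steps of this class counted, the shift of the barrier has +2.8 kcal/mol as its median and +2.3 kcal/mol to +3.5 kcal/mol as the span of eight in ten; this step belongs to those counted and lies within that span. With a further step of the class in view, add 2.8 kcal/mol to the value in the gas phase, and the result estimates that step's barrier in the conductor-like model of acetonitrile, in most cases within 0.7 kcal/mol, the span's greatest distance from the median; that margin is on the change of medium alone. Worked through for this step, 6.3 kcal/mol plus 2.8 kcal/mol equals 9.1 kcal/mol, and the calculation in the conductor-like model of acetonitrile has 9.3 kcal/mol, a distance of 0.2 kcal/mol, inside the margin; with nothing added the gap would be 3.0 kcal/mol.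

How often such an estimate holds was counted on some computed cases of the class; for further cases it may hold less often.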